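`COC[CH:3]=[CH2:9].Fc1c(F)c(F)c([C:10](=[O:8])[O:7][OH:2])c(F)c1F>>COC[C@H:3]1[CH2:9][O:2]1.Fc1c(F)c(F)c([C:10]([OH:8])=[O:7])c(F)c1F`

`COC[CH:3]=[CH2:9].Fc1cc(F)cc([C:10](=[O:8])[O:7][OH:2])c1>>COC[C@H:3]1[CH2:9][O:2]1.Fc1cc(F)cc([C:10]([OH:8])=[O:7])c1`

The two reactions shown share their class: either one, taken from left to right as drawn, is an epoxidation of an alkene by a peracid (the Prilezhaev reaction).

On the left-hand side of both the pentafluorophenyl member and the 3,5-difluorophenyl member stands the same alkene, with C3 bearing a methoxymethyl group and C9 as its methylene end. Beside it stands a peracid: C10 carries the doubly bonded O8 and the singly bonded O7, O7 is bonded to O2, and O2 carries H2. On the right-hand side of each member stand an epoxide and a carboxylic acid. The epoxide holds a ring of three atoms, two carbons and one oxygen. In the acid, C10 carries the doubly bonded O7 and the hydroxyl oxygen O8, which carries the former H2. Three bonds are new on the right-hand side: C9-O2, C3-O2 and H2-O8 form. Two are gone: O2-H2 and O2-O7 break. C9-C3 drops to a single bond, C10-O8 drops to a single bond, and O7-C10 rises to a double bond. The one group that is changed is the fluorinated ring on C10. The pentafluorophenyl member has fluorine on all five free ring carbons; the 3,5-difluorophenyl member has it on two, each separated from the attachment carbon by one ring carbon. On both sides of each reaction, this ring is bonded directly to C10, an atom whose bonds change; its fluorines lie further off.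

Either member's reaction energy is a difference between the separate, relaxed molecules of the two sides: right-hand side less left-hand side; the structures of reactants and products were optimised once, at B3LYP-D3(BJ)/def2-SVP, and both levels use them; lower means more negative or less positive, and a lower member is named only where the two differ by more than 1.0 kcal/mol; the reaction energies compared are electronic ones, for the gas phase.

Taken at M06-2X/def2-TZVP, the reaction energy is -55.2 kcal/mol in the pentafluorophenyl member's case and -54.0 kcal/mol in the 3,5-difluorophenyl member's; the difference comes to 1.2 kcal/mol, and the lower value belongs to the pentafluorophenyl member.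

At ωB97M-V/def2-TZVP the pentafluorophenyl member shows a reaction energy of -51.4 kcal/mol, the 3,5-difluorophenyl member one of -50.4 kcal/mol: too close to call, the difference being 1.0 kcal/mol.

Subtracting the pentafluorophenyl member's reaction energy from the 3,5-difluorophenyl member's gives the energy of a formal exchange: the 3,5-difluorophenyl member's reaction forwards, the pentafluorophenyl member's backwards.

Putting ωB97M-V/def2-TZVP in place of M06-2X/def2-TZVP shifts the pentafluorophenyl member's reaction energy by +3.8 kcal/mol and the 3,5-difluorophenyl member's by +3.6 kcal/mol; the difference was +1.2 kcal/mol and becomes +1.0 kcal/mol: a change of 0.2 kcal/mol.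

From 412 reactions of this class 570 pairs were formed and counted: signs aside, the median is 3.1 kcal/mol for a reaction energy's shift and 0.1 kcal/mol for a difference's change, and 0.4 kcal/mol bounds the change in eight pairs out of ten; 315 pairs can be ranked at M06-2X/def2-TZVP, and at ωB97M-V/def2-TZVP the ranking is unchanged in 292, reversed in none and lost, as too close, in 23; this pair is part of that count.

For a pair of the class that was not counted, take the difference at ωB97M-V/def2-TZVP to be its value at M06-2X/def2-TZVP: within 0.4 kcal/mol of that value eight times out of ten; of the 315 ranked pairs the ranking survives in 292; for a single reaction energy the median shift is 3.1 kcal/mol, two times the difference's 0.1 kcal/mol or more; agreement between the two settings is counted; the accuracy of either level is a separate matter.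

This pair: a change of 0.2 kcal/mol in the difference, within the 0.4 kcal/mol that covers eight pairs in ten; the ranking that can be given at M06-2X/def2-TZVP, with the pentafluorophenyl member lower, is too close to call at ωB97M-V/def2-TZVP.

How often such an estimate holds was counted on some computed cases of the class; for further cases it may hold less often.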